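What could the forecaster see, and what could it not? It could see the two molecules as drawn, the bonds that change, the level and the medium, and it could see no energy, length or bond order of the calculation. The drawing is this: `C[CH:4]=[N+:2]=[N-:6].Clc1ccccc1C[C:3]#[CH:7]>>C[C@@H:4]1[N:2]=[N:6][C:3](Cc2ccccc2Cl)=[CH:7]1`.

The step drawn here, read from left to right, is a 1,3-dipolar cycloaddition of a diazo compound to an alkyne.

Partner A is `C[CH:4]=[N+:2]=[N-:6]`, which bears N2, C4 and N6, and partner B is `[CH:7]#[C:3]Cc1ccccc1Cl`, which bears C3 and C7.

The drawing alone says a good deal. In partner A, C4 carries a methyl group and a hydrogen and is joined to N2, which is joined to the end atom N6. In partner B, C7 is the terminal carbon of the triple bond, and C3 carries a methylene linked to a chlorophenyl ring. Two bonds form, C4-C7 and N6-C3, and the atoms C4, N2, N6, C3 and C7 close into a five-membered ring. C4-N2 drops to a single bond, and the triple bond C7-C3 becomes a double bond.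

What has to be known beyond the drawing? How high the barrier stands, how long the forming bonds are at the saddle point, and where that point sits on the path.

The forecaster reasoned that the methyl group on C4 would raise the energy of the filled frontier orbital of the dipole. It expected C4 to be the most nucleophilic site, and it expected C4 to reach toward C7, the less substituted end of the alkyne. The forecaster judged N6 to be the weaker partner, and it expected N6 to bond to C3. It expected C4-C7 to be noticeably the shorter of the two forming bonds at the transition state. The forecaster expected both bonds to be still long and the fragments to be little distorted, and it concluded that the transition state would be early. The forecaster reasoned that the loss of translational and rotational entropy would add to the free energy of activation. It assumed that a simple alkyl alkyne would offer no electronic push and that the methyl group would give a small assist.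

Is there a single saddle point between the two sides, or a resting place on the way? The path runs in one stage, through a transition state with a single imaginary frequency of 455i cm-1. At that point the reacting atoms form a ring of five atoms.

How long is each forming bond there? The optimised structure has C4-C7 at 2.25 Å at the transition state, on the way to C4-C7 at 1.49 Å at the product end of the path. The blind forecast of 2.22 Å for C4-C7 at the transition state is 0.03 Å shorter than the calculated value and counts as a hit. The same structure holds N6-C3 at 2.39 Å, on the way to N6-C3 at 1.44 Å at the product end of the path. The blind forecast of 2.50 Å for N6-C3 at the transition state is 0.11 Å longer than the calculated value and counts as a hit.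

Lengths say where the atoms sit, and the next thing to ask is how much bonding they carry. Here bond orders are Wiberg bond orders in the IAO basis and charges are IAO charges, at B3LYP-D3(BJ)/def2-SVP. The saddle point carries C4-C7 with a bond order of 0.29 at the transition state and N6-C3 with a bond order of 0.22. What of the bonds that give up order? Beside them stand C4-N2 with a bond order of 1.32, C7-C3 with a bond order of 2.59 and N2-N6 with a bond order of 2.28.

How do the two forming bonds share the motion across the saddle point? C4-C7 makes up 66% of the stretching of the two forming bonds in the imaginary mode, and N6-C3 makes up 34% of the stretching of the two forming bonds in the imaginary mode. The structure also carries a synchronicity of 0.83 at the transition state.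

Counted toward the product end, how much of the way is covered? C4-C7 has covered 29% of the way to its product bond order at the transition state, and N6-C3 has covered 20% of the way to its product bond order. The two forming bonds have made 24% of their change in bond order on average. The blind forecast that the transition state would be early holds: the saddle point is early.

Geometry leaves the cost open. Before any energy can be read, its terms must be fixed: unless something else is named, barriers are counted from the separated molecules and given in free energy (low modes after Grimme, 1 M), in the gas phase, at M06-2X/def2-TZVP//B3LYP-D3(BJ)/def2-SVP.

Which pair of frontier orbitals lies closer in energy? The gap from the HOMO of partner B to the LUMO of partner A at B3LYP-D3(BJ)/def2-SVP, 5.6 eV, is larger than the gap from the HOMO of partner A to the LUMO of partner B at B3LYP-D3(BJ)/def2-SVP, 5.1 eV.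

How is the electronic climb made up? The 15.0 kcal/mol of electronic energy to distort partner A, the 9.1 kcal/mol of electronic energy to distort partner B and the electronic interaction energy of -12.5 kcal/mol between them add up to the barrier of 11.6 kcal/mol in electronic energy above the separated molecules at B3LYP-D3(BJ)/def2-SVP in the gas phase.

What separates the two ends of the step? The calculation gives a reaction energy of -37.1 kcal/mol at M06-2X/def2-TZVP//B3LYP-D3(BJ)/def2-SVP in the gas phase, in free energy (low modes after Grimme, 1 M), between the separate, relaxed molecules of the two sides.

One question remains: what has to be climbed in free energy? The step has to cross a 28.8 kcal/mol barrier at M06-2X/def2-TZVP//B3LYP-D3(BJ)/def2-SVP in the gas phase, in free energy (low modes after Grimme, 1 M), above the separated molecules. The blind forecast of 22.0 kcal/mol for the barrier in free energy (low modes after Grimme, 1 M) above the separated molecules at M06-2X/def2-TZVP//B3LYP-D3(BJ)/def2-SVP in the gas phase lies 6.8 kcal/mol under the calculated value.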